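`C[C:1]1=[CH:3][C@H:2](Br)[O:5]1`

A methyl group sits on C1 and a bromine atom on C2, two of the reacting atoms of `C[C:1]1=[CH:3][C@H:2](Br)[O:5]1>>C[C:1](/[CH:3]=[CH:2]\Br)=[O:5]`. As drawn, from left to right, this step is a four-electron ring opening of a 2H-oxete.

What is the molecule on the left? It is a four-membered ring of O5, C1, C3 and C2, with a double bond between C1 and C3. C3 carries one hydrogen, and C2, a stereocentre as drawn, carries one hydrogen beside its bromine.

What is the molecule on the right? It is an open-chain methyl ketone. Its carbonyl carbon C1 is bonded to C3, and C3 is doubly bonded to C2. The bromine and C1 are drawn on the same side of that double bond.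

Which bonds change? No pair of atoms is newly bonded on the right, and the stereocentre at C2 is gone. O5-C2 breaks. O5-C1 rises to a double bond. C3-C2 rises to a double bond. C1-C3 drops to a single bond.

A reaction energy is the difference between the reactant and the product, each at its lowest located minimum; all energies are electronic energies in the gas phase; the geometries come from B3LYP-D3(BJ)/def2-SVP and stay the same at both levels. At B3LYP-D3(BJ)/def2-SVP this step's reaction energy is -24.8 kcal/mol; at ωB97M-V/def2-TZVP it is -20.4 kcal/mol; the shift is +4.4 kcal/mol. In this class, with 319 steps counted, the same change of level shifts the reaction energy by +4.3 kcal/mol in the median, by +2.6 kcal/mol to +5.8 kcal/mol in eight of ten; this step is among those counted and lies inside that span. For a further step in this class, add 4.3 kcal/mol to the value at B3LYP-D3(BJ)/def2-SVP, and the result estimates that step's reaction energy at ωB97M-V/def2-TZVP; 1.7 kcal/mol is the margin (how far that span reaches from its median); such a margin covers the move from one level to the other and says nothing of the error left at the second. Applied to this step, the rule turns -24.8 kcal/mol into -20.5 kcal/mol (plus 4.3 kcal/mol); at ωB97M-V/def2-TZVP the calculation gives -20.4 kcal/mol; the two values lie 0.1 kcal/mol apart, inside the margin.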